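`O=[C:7]=[CH:2]Cl.C1C[CH:1]=[CH:6]1`

Chlorine and one hydrogen sit on C2 of the ketene, next to C7, which carries the oxygen, while each alkene carbon of the partner, C1 and C6, carries one hydrogen and one ring methylene group: `O=[C:7]=[CH:2]Cl.C1C[CH:1]=[CH:6]1>>O=[C:7]1[C@@H:2](Cl)[C@@H:1]2CC[C@H:6]12`. As drawn, from left to right, this step is a [2+2] cycloaddition of a ketene with an alkene to a cyclobutanone. The ketene, `O=[C:7]=[CH:2]Cl`, has C7 doubly bonded to both oxygen and C2. The alkene, `[CH:1]1=[CH:6]CC1`, is cyclobutene, a four-membered carbon ring whose one double bond is C6-C1. The bond C2-C1 forms, joining the chlorine-bearing carbon to one alkene carbon, and the bond C7-C6 forms, joining the carbonyl carbon to the other. C2-C7 drops to a single bond, and C6-C1 drops to a single bond. In the product, `O=[C:7]1[C@@H:2](Cl)[C@@H:1]2CC[C@H:6]12`, a new four-membered ring of C7, C2, C1 and C6 shares C6-C1 with the original ring, and C2, C1 and C6 are drawn as stereocentres. Every structure stays as optimised in the gas phase; a solvent model changes the energy alone; the level is B3LYP-D3(BJ)/def2-SVP throughout, and the kind of energy is electronic; a barrier is counted from the separated molecules. From the gas phase to a conductor-like polarizable continuum model of acetonitrile this step's barrier goes from 12.9 kcal/mol to 8.1 kcal/mol, a shift of -4.8 kcal/mol with the change of medium. With 72 steps of this class counted, the median of the shifts is -3.5 kcal/mol, and -5.8 kcal/mol to -1.8 kcal/mol is the span of eight in ten; this step belongs to those counted and lies within that span. Should a further step of the class come up, the estimate of the barrier in the conductor-like model of acetonitrile is the value in the gas phase less 3.5 kcal/mol, plus or minus 2.3 kcal/mol, the span's greatest distance from the median; no error of a continuum model is in that margin, only the spread of the shift; more than half of the median shift is margin here (2.3 kcal/mol of 3.5 kcal/mol): the direction carries to a further step, the size much less so. With this step's own numbers the rule reads 12.9 kcal/mol less 3.5 kcal/mol, or 9.4 kcal/mol; the calculation in the conductor-like model of acetonitrile gives 8.1 kcal/mol, a distance of 1.3 kcal/mol, inside the margin; the barrier in the gas phase, left as it is, lies 4.8 kcal/mol from the value computed in the conductor-like model of acetonitrile.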